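Look first at the groups around the reacting atoms in `O=[N+]([O-])[C:5]#[C:1][CH2:8][O:6][CH:9]=[CH2:2]`. C5 is an alkyne carbon that carries a nitro group. Its triple-bond neighbour C1 is joined to the methylene carbon C8, and C8 hangs on the ether oxygen O6. On the other side of O6 stands a vinyl group, C9 and then the terminal methylene C2. What has to happen to reach `O=[N+]([O-])[C:5]([CH2:2][CH:9]=[O:6])=[C:1]=[CH2:8]`? C2-C5 forms and O6-C8 breaks. C9-O6 rises to a double bond and C8-C1 rises to a double bond. C2-C9 drops to a single bond, and C1-C5, a triple bond as drawn, ends as a double bond of the allene. At the transition state the reacting atoms form a ring of six atoms.

How high would you put the climb from the structures alone? The forecaster reasoned that the vinyl terminus should act as the nucleophilic end, and it mistook the nitro-bearing carbon for the electrophilic one, which in a nitroalkyne is the far alkyne carbon, here C1. From that premise it reasoned that such a pairing should stabilise the transition state relative to a parent ether lacking the nitro group. The forecaster thought that bending an alkyne toward an allene should be costly, but it expected the nitro group to take some of that cost away. For the reaction energy, the forecaster argued that a new carbonyl group should pay well, while an allene should give back some of the profit. It also expected the nitro group to add some stabilisation to the product.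

Now you need a convention: barriers are counted from the reactant at its lowest located minimum; unless something else is named they are given in electronic energy, in the gas phase, at ωB97M-V/def2-TZVP//B3LYP-D3(BJ)/def2-SVP. For the saddle point the calculation gives a 24.7 kcal/mol barrier in electronic energy above the reactant at its lowest located minimum at ωB97M-V/def2-TZVP//B3LYP-D3(BJ)/def2-SVP in the gas phase. On the barrier, the blind forecast of 26.0 kcal/mol for the barrier in electronic energy above the reactant at its lowest located minimum at ωB97M-V/def2-TZVP//B3LYP-D3(BJ)/def2-SVP in the gas phase was 1.3 kcal/mol too high, which counts as a hit. The energy of the whole step comes out as a reaction energy of -36.7 kcal/mol in electronic energy between the separate, relaxed molecules of the two sides at ωB97M-V/def2-TZVP//B3LYP-D3(BJ)/def2-SVP in the gas phase. The blind forecast of -18.0 kcal/mol for the reaction energy in electronic energy between the separate, relaxed molecules of the two sides at ωB97M-V/def2-TZVP//B3LYP-D3(BJ)/def2-SVP in the gas phase was 18.7 kcal/mol too high.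

Which other numbers may be called the barrier of this same saddle point? Walk through the kinds of energy. With the vibrational ground level included, going from electronic energy to electronic energy with zero-point energy at B3LYP-D3(BJ)/def2-SVP in the gas phase moves the barrier, counted from the reactant at its lowest located minimum, by 0.8 kcal/mol, which counts as about the same. One kind further, going from electronic energy to enthalpy at B3LYP-D3(BJ)/def2-SVP in the gas phase lowers the barrier, counted from the reactant at its lowest located minimum, by 1.5 kcal/mol. Then you arrive at a 25.3 kcal/mol barrier in free energy (harmonic, 1 atm) above the reactant at its lowest located minimum at ωB97M-V/def2-TZVP//B3LYP-D3(BJ)/def2-SVP in the gas phase. What does the treatment of low modes after Grimme do? It touches the entropy alone and places that of each vibration between a harmonic oscillator's and a free rotor's, closer to the rotor the softer the vibration, while all other thermal terms stay harmonic. Treated that way, the molecule faces a 24.9 kcal/mol barrier in free energy (low modes after Grimme, 1 atm) above the reactant at its lowest located minimum at ωB97M-V/def2-TZVP//B3LYP-D3(BJ)/def2-SVP in the gas phase. Changing the standard state leaves you with a 24.9 kcal/mol barrier in free energy (low modes after Grimme, 1 M) above the reactant at its lowest located minimum at ωB97M-V/def2-TZVP//B3LYP-D3(BJ)/def2-SVP in the gas phase. And where does the count start? Counting from the other starting point yields a 24.7 kcal/mol barrier in electronic energy above the minimum at the reactant end of the path at ωB97M-V/def2-TZVP//B3LYP-D3(BJ)/def2-SVP in the gas phase.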